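`C[C:2](C)=[O+:8][O-:9].C[OH:1]>>C[C:2](C)([O:8][OH:9])[O:1]C`

`N#CCC[C:2](CCC#N)=[O+:8][O-:9].C[OH:1]>>C[O:1][C:2](CCC#N)(CCC#N)[O:8][OH:9]`

Taken from left to right as drawn, the one reaction is an addition of the O-H bond of a single water or alcohol molecule across a carbonyl oxide, computed in the gas phase and so is the other.

In both the hydrogen member and the cyanomethyl member, the left-hand side holds methanol and a carbonyl oxide, and the right-hand side holds one molecule. In the carbonyl oxide, C2 is doubly bonded to O8, which carries a formal positive charge, and O8 is bonded to O9, which carries a formal negative charge. In methanol, H1 stands on O1. The right-hand side has two bonds that the left-hand side lacks: C2-O1, joining the methanol oxygen to the carbon, and O9-H1, placing the hydrogen on the end oxygen of the peroxide chain. The O1-H1 bond is gone. C2-O8 drops to a single bond, and both formal charges are gone.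

The changed group stands on each of the two carbons bonded to C2. In the hydrogen member, each of these carbons is a methyl carbon, and the position in question holds a hydrogen. In the cyanomethyl member, that position on each carbon holds a cyanomethyl group. The changed group therefore sits on an atom next to C2, one carbon away from C2, and its place is the same on the left-hand and right-hand sides.

Two reaction energies within 1.0 kcal/mol of each other are too close to call; otherwise the more negative one is named as the lower; reactants and products keep the structures optimised at B3LYP-D3(BJ)/def2-SVP, where their harmonic frequencies are computed as well; what is compared throughout is the reaction energy at B3LYP-D3(BJ)/def2-SVP in the gas phase; a reaction energy is, for both members, the difference between the separate, relaxed molecules of the two sides, left-hand side subtracted from right-hand side; in the free energies the temperature is 298.15 K and each molecule is an ideal gas at 1 atm; where two molecules become one, the free motion of two is traded for vibration in one, and the entropy so lost puts the reaction energy in free energy above the electronic one.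

Taken in electronic energy, the reaction energy is -43.7 kcal/mol in the hydrogen member's case and -44.8 kcal/mol in the cyanomethyl member's: a difference of 1.1 kcal/mol, and the cyanomethyl member lies lower.

The reaction energies in free energy are -28.1 kcal/mol (the hydrogen member) and -28.9 kcal/mol (the cyanomethyl member): too close to call, the difference being 0.8 kcal/mol.

The cyanomethyl member's reaction energy less the hydrogen member's equals the energy of an exchange on paper, in which the cyanomethyl member's reaction runs forwards and the hydrogen member's backwards.

The step from electronic energy to free energy changes the reaction energy of the hydrogen member by +15.6 kcal/mol and that of the cyanomethyl member by +15.9 kcal/mol; the difference reads -1.1 kcal/mol in electronic energy and -0.8 kcal/mol in free energy and so changes by 0.3 kcal/mol.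

From 95 reactions of this class 132 pairs were formed and counted: the median sizes are 15.4 kcal/mol for the shift of a reaction energy and 0.7 kcal/mol for the change of a difference; in eight pairs out of ten the change stays at 1.6 kcal/mol or less; ranking is possible in electronic energy for 87 pairs: in free energy the ranking comes out the same in 79, opposite in 1, too close to call in 7; that count includes this pair.

Looking ahead to the next pair of this class, carry the difference in electronic energy over unchanged; eight times out of ten the difference in free energy lies within 1.6 kcal/mol of that; in 79 of the 87 ranked pairs the lower member stays the same; the 0.7 kcal/mol of a difference compares with 15.4 kcal/mol for a reaction energy on its own: at least double; agreement between the two settings is counted; the accuracy of the harmonic treatment is a separate matter.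

This pair's own difference changes by 0.3 kcal/mol between the two settings, within the rule's 1.6 kcal/mol; the ranking that can be given in electronic energy, with the cyanomethyl member lower, is too close to call in free energy.

How often such an estimate holds was counted on some computed cases of the class; for further cases it may hold less often.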